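Look at the board with me, and read the groups off the drawing: in `C=[N:9][CH:4]=C.C[C:6](C)=[CH:7]N>>C=[N:9][CH:7](N)[C:6](C)(C)[CH:4]=C` you see a methylene group on N9, a methylene end on C4, two methyl groups on C6 and an amino group on C7. The steps classed with this one are steps that start from two molecules, taken from a public data set and computed anew; they share one pattern of bonds with it: a carbon-carbon bond forms, a carbon-nitrogen bond forms, a carbon-nitrogen bond breaks and a carbon-carbon double bond becomes a single bond. Of a structure only the changing bonds, and which of them have an atom in common, decide on membership; 10 non-hydrogen atoms is the largest member's size. What are the two molecules? One is a chain of four heavy atoms with a double bond at each end and C4-N9 as the single bond between them. The other is an enamine, with C6 and C7 joined by a double bond. C4 and C7 each carry one hydrogen. Which bonds change? C4-N9 breaks. C6-C4 forms, and C7-N9 forms. C6-C7 drops to a single bond. Where does each end of the broken bond go? C4 takes its methylene end over to C6, and N9 takes its methylene group over to C7. At the saddle point the reacting atoms C4, N9, C7 and C6 form a ring of four atoms. What is new in the product? C6 now has four carbon neighbours, and C7 bears the amino group, a hydrogen, C6 and N9.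

Electronic energies in the gas phase, barriers from the separated molecules; both levels on geometries from B3LYP-D3(BJ)/def2-SVP. At M06-2X/def2-TZVP this step's barrier is 46.6 kcal/mol, at ωB97M-V/def2-TZVP 47.9 kcal/mol: a move by +1.3 kcal/mol. The class's own record, 217 steps computed alike: a median move of -0.9 kcal/mol, eight of ten from -2.0 kcal/mol to +0.2 kcal/mol: this step lies over the upper end of that span. Here the allowance outweighs the class's median move, -0.9 kcal/mol; the barrier at ωB97M-V/def2-TZVP of a next step computed alike is estimated by its barrier at M06-2X/def2-TZVP with the class's median added, give or take 1.1 kcal/mol: in the class itself that held for eight of ten or more of the steps. With nothing added this step's barriers at M06-2X/def2-TZVP and at ωB97M-V/def2-TZVP lie 1.3 kcal/mol apart; adding the median gives 45.7 kcal/mol and leaves 2.2 kcal/mol: outside the allowance; here the barrier at M06-2X/def2-TZVP taken as it is lies nearer than the sum. The 217 steps counted include this step.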